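What do the four paths share, and how can one tell before trusting any number? All four start from the same two molecules, `Br[c:7]1[cH:9][cH:3]o[cH:6]1` and `O=[N+]([O-])[CH:8]=[CH2:4]`. The first is a five-membered ring holding one oxygen, with bromine on C7; C3 and C6 are the two carbons next to the oxygen. The second carries a nitro group on C8 and ends in the methylene carbon C4. In every path two carbon-carbon bonds form, one at C3 and one at C6, C9-C7 rises to a double bond, and C3-C9, C7-C6 and the alkene bond between C4 and C8 each drop to a single bond. In every path the reacting atoms form a ring of six atoms at the transition state.

Where is the fork, then? In the two meta paths the new bonds are C3-C4 and C6-C8. In the two para paths the new bonds are C3-C8 and C6-C4. Each of these pairings comes in an endo and an exo shape. The endo meta path reads `Br[c:7]1[cH:9][cH:3]o[cH:6]1.O=[N+]([O-])[CH:8]=[CH2:4]>>O=[N+]([O-])[C@H:8]1[C@@H:6]2O[C@@H:3]([CH:9]=[C:7]2Br)[CH2:4]1`, and the endo para path ends at `O=[N+]([O-])[C@H]1C[C@@H]2O[C@H]1C=C2Br`. Three questions are open. How far has each new bond come at each saddle point? How high is each barrier? Which path has the lowest one?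

A word on the measure is needed before any answer: by bond order is meant the Wiberg bond order in the IAO basis, at B3LYP-D3(BJ)/def2-SVP.

Take the endo meta path. Its optimised saddle point shows lengths of 1.94 Å for C3-C4 and 2.38 Å for C6-C8 at the transition state of the endo meta path. In bond order, C3-C4 has covered 55% of the way to its product bond order, while C6-C8 has covered 30% of the way to its product bond order.

Now the exo para path, where C4 meets C6. Here C6-C4 at the transition state of the exo para path, 1.95 Å, is shorter than C3-C8, 2.36 Å, and C6-C4 is further along than C3-C8 at the transition state of the exo para path.

The exo meta path has the same pairing as the endo meta one. Its saddle point has lengths of 2.02 Å for C3-C4 and 2.24 Å for C6-C8 at the transition state of the exo meta path. For the bond orders, C3-C4 has covered 51% of the way to its product bond order and C6-C8 has covered 36% of the way to its product bond order.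

The endo para path remains. At its saddle point C3-C8 at the transition state of the endo para path, 2.42 Å, is longer than C6-C4, 1.93 Å, and C6-C4 is further along than C3-C8 at the transition state of the endo para path. As to where on the way the saddle points lie, the transition state is central in all four paths.

Geometry alone gives no height. From what zero are the heights counted? The convention: barriers are counted from the separated molecules; unless something else is named they are given in electronic energy, in the gas phase, at ωB97M-V/def2-TZVP//B3LYP-D3(BJ)/def2-SVP.

The endo meta path has a 15.6 kcal/mol barrier in electronic energy above the separated molecules at ωB97M-V/def2-TZVP//B3LYP-D3(BJ)/def2-SVP in the gas phase on the endo meta path. The exo para path comes to a 15.9 kcal/mol barrier in electronic energy above the separated molecules at ωB97M-V/def2-TZVP//B3LYP-D3(BJ)/def2-SVP in the gas phase on the exo para path. For these two the calculation says that the barrier in electronic energy above the separated molecules at ωB97M-V/def2-TZVP//B3LYP-D3(BJ)/def2-SVP in the gas phase on the exo para path, 15.9 kcal/mol, and that on the endo meta path, 15.6 kcal/mol, are about the same. The exo meta path shows a 16.7 kcal/mol barrier in electronic energy above the separated molecules at ωB97M-V/def2-TZVP//B3LYP-D3(BJ)/def2-SVP in the gas phase on the exo meta path. The endo para path has a 14.2 kcal/mol barrier in electronic energy above the separated molecules at ωB97M-V/def2-TZVP//B3LYP-D3(BJ)/def2-SVP in the gas phase on the endo para path.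

Do the products differ in energy as well? The computed order is this: in rising order of the reaction energy in electronic energy between the separate, relaxed molecules of the two sides at ωB97M-V/def2-TZVP//B3LYP-D3(BJ)/def2-SVP in the gas phase: the endo para path, -19.2 kcal/mol, and the exo para path, -18.7 kcal/mol, and the endo meta path, -18.3 kcal/mol, and the exo meta path, -18.3 kcal/mol, about the same.

What, finally, is the spread, and what is the verdict? Across the four there is a range of 2.5 kcal/mol between the lowest and the highest value of the barrier in electronic energy above the separated molecules at ωB97M-V/def2-TZVP//B3LYP-D3(BJ)/def2-SVP in the gas phase in the series. Among these, the endo para path is favoured over the endo meta path, of the paths computed. As for the gap between those two, from the endo meta path to the endo para path the barrier in electronic energy above the separated molecules at ωB97M-V/def2-TZVP//B3LYP-D3(BJ)/def2-SVP in the gas phase goes down by 1.4 kcal/mol, from 15.6 kcal/mol to 14.2 kcal/mol.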